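The structures as drawn: `[C:8]1(Cc2ccc(Cl)cc2)[C@@H](c2ccccc2)C1.[CH:4](C(=O)OC)=[CH2:2]>>[CH:4](C(OC)=O)[CH2:2][C@:8]1(C[C@@H]1c1ccccc1)Cc1ccc(cc1)Cl`.

The substrate holds a three-membered carbon ring, and one of its ring carbons carries a phenyl group. C8 is another ring atom. It bears a para-chlorobenzyl group and is bound to three carbons and no hydrogen, which makes it the radical carbon. In the methyl acrylate, the ester group sits on C4, and C2 is the methylene end of the double bond.

Which bonds change? C8-C2 forms, and it is the one bond that forms. C2-C4 becomes single. Nothing breaks outright. In the product, C8 is bound to four carbons, and C4, next to the ester group, is the radical carbon.

As drawn, the step is an addition of a carbon radical to an alkene bearing an acceptor group.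

How long is the new bond at the saddle point? The optimised structure has C8-C2 at 2.41 Å in the transition state, against C8-C2 at 1.53 Å in the path's last minimum.

And the double bond of the methyl acrylate, how much has it stretched at that point? The computed values for this bond are C2-C4 at 1.32 Å at the reactant end, C2-C4 at 1.34 Å at the saddle point and C2-C4 at 1.48 Å in the path's last minimum.

How large is the barrier, and where does the step finish? For the energies, the zero is the partners' complex, in gas-phase electronic energy. Both energies and geometries stem from OrbMol v2 (a neural network potential).

The calculation shows a barrier that comes to 4.5 kcal/mol. For the step as a whole, the two minima are separated by a -32.4 kcal/mol reaction energy between the path's two minima. One conformer and arrangement of the partners was followed, and a lower one may exist. The potential approximates ωB97M-V in def2-TZVPD.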